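On the board we have `CO[C@H:2]([CH:6]=[CH2:4])[C@@H:5](C(F)(F)F)[CH:3]=[CH2:1]>>CO/[CH:2]=[CH:6]/[CH2:4][CH2:1]/[CH:3]=[CH:5]\C(F)(F)F`. As drawn, from left to right, this step is a Cope rearrangement.

The forecaster reasoned from the two groups on the breaking bond. C2 carries the methoxy group, C5 carries the trifluoromethyl group, and C2-C5 is the bond that breaks. The forecaster argued that the methoxy group should stabilize the partial radical or cationic character developing at C2. It reasoned, mistakenly, that the trifluoromethyl group should also help delocalize radical character at C5, when in fact that group is mainly an inductive acceptor and does little to delocalize a radical. The forecaster concluded that the two groups would push the saddle point toward a pair of allyl fragments. That should stretch C2-C5 beyond its length in an unsubstituted diene, and it should leave the forming bond C4-C1 rather long as well. The forecaster judged the step to be exothermic because the new double bonds would be conjugated with the methoxy oxygen and, it mistakenly thought, with the trifluoromethyl group (which is saturated and offers no π conjugation). It inferred that this would keep the transition state from being late, and it concluded that the saddle point would be central. The forecaster reasoned that the methoxy group would lower the barrier relative to the bare skeleton, and it reasoned that gathering the extended reactant into the chair would partly offset that gain.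

Let us take the calculation one question at a time, geometry first and energy at the end. The saddle point is a chair, with the reacting atoms in a ring of six. For the bond that breaks, the calculation has C2-C5 at 1.56 Å at the reactant end of the path, and the optimised saddle point has C2-C5 at 2.18 Å at the transition state. The forecast of 2.20 Å for C2-C5 came out 0.02 Å too long, which counts as a hit. Now we go to the bond that forms. The new bond ends up as C4-C1 at 1.55 Å at the product end of the path, and back at the saddle point we find C4-C1 at 2.28 Å at the transition state. The forecast of 2.10 Å for C4-C1 came out 0.18 Å too short. Side by side, C2-C5 at the transition state, 2.18 Å, is shorter than C4-C1, 2.28 Å.

Now the electrons around the ring. Charges are IAO charges and bond orders are Wiberg bond orders in the IAO basis, at B3LYP-D3(BJ)/def2-SVP. At the saddle point the two drawn changes carry a bond order of 0.34 for C4-C1 at the transition state and a bond order of 0.40 for C2-C5. Along the rest of the ring we find a bond order of 1.32 for C6-C2 and a bond order of 1.36 for C5-C3. Beside these stand a bond order of 1.54 for C4-C6 and a bond order of 1.55 for C3-C1. Charges come next, each beside its reactant value. At one carbon of the breaking bond we have 0.10 e on C2 at the reactant end of the path and 0.10 e on C2 at the transition state. At the other we have -0.16 e on C5 at the reactant end of the path and -0.23 e on C5 at the transition state.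

How far along are the bonds? C4-C1 stands at 34% of its change in bond order, and C2-C5 stands at 57% of its change in bond order. The two forming and breaking bonds have made 46% of their change in bond order on average, with a synchronicity of 0.75 at the transition state. Along the path the bonds change in one stage. On the place of the saddle point along the path, the blind forecast that the transition state would be central holds: the saddle point is central.

That leaves the energies. The setting, unless another is named: electronic energy, PBE0-D3(BJ)/def2-TZVP//B3LYP-D3(BJ)/def2-SVP, the gas phase, with a barrier measured from the reactant at its lowest located minimum. We start with the two ends of the step, where the calculation gives a reaction energy that comes to -6.4 kcal/mol between the reactant and the product, each at its lowest located minimum, in electronic energy at PBE0-D3(BJ)/def2-TZVP//B3LYP-D3(BJ)/def2-SVP in the gas phase. What does a surrounding medium do to the climb? The barrier, counted from the reactant at its lowest located minimum, moves by 0.7 kcal/mol on the way from the gas phase into the SMD (solvation model based on density) continuum model of acetonitrile, at B3LYP-D3(BJ)/def2-SVP, in electronic energy: the two values count as about the same. The barrier, counted from the reactant at its lowest located minimum, moves by 0.8 kcal/mol on the way from the gas phase into the SMD (solvation model based on density) continuum model of toluene, at B3LYP-D3(BJ)/def2-SVP, in electronic energy: the two values count as about the same. For the height of the climb itself, one set of structures, the saddle point and the minima on both sides as optimised at B3LYP-D3(BJ)/def2-SVP, gives a barrier in electronic energy above the reactant at its lowest located minimum in the gas phase of 29.2 kcal/mol at B3LYP-D3(BJ)/def2-SVP, 30.0 kcal/mol at B3LYP-D3(BJ)/def2-TZVP, 36.9 kcal/mol at ωB97X-D/def2-SVP, 37.7 kcal/mol at ωB97X-D/def2-TZVP and 32.2 kcal/mol at PBE0-D3(BJ)/def2-TZVP. The blind forecast of 29.0 kcal/mol for the barrier in electronic energy above the reactant at its lowest located minimum at PBE0-D3(BJ)/def2-TZVP//B3LYP-D3(BJ)/def2-SVP in the gas phase came out 3.2 kcal/mol too low.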